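`C[S:2]Cc1ccccc1Cl.C[CH:5](C)[Br:1]`

What sits on the reacting atoms? S2 carries a methyl group and a methylene group. That methylene leads to a benzene ring. The ring bears a chlorine on the carbon next to the one holding the methylene. C5 carries two methyl groups, one hydrogen and Br1. Neither S2 nor C5 has a formal charge as drawn. I write the step down: `C[S:2]Cc1ccccc1Cl.C[CH:5](C)[Br:1]>>C[S@@+:2](Cc1ccccc1Cl)[CH:5](C)C.[Br-:1]`. As drawn, from left to right, this step is a bimolecular alkylation of a sulfide by an alkyl halide to a sulfonium salt.

Now I read the drawing. S2-C5 forms. C5-Br1 breaks. Those are the two bonds that change. On the right, S2 carries three carbon groups and a positive charge. Br1 stands alone as an anion. I commit to that reading.

First, what the forecaster reasoned from the structures alone. The forecaster reasoned that the neutral sulfur would be a moderate nucleophile. It argued that the two methyl groups on C5 should raise the barrier. It thought that bromide would be a good leaving group. It reasoned that charge separation from two neutral partners should still cost energy at the transition state. The forecaster pictured S2-C5 forming and C5-Br1 breaking in a single motion, with neither preceding the other. The forecaster reasoned that the charge-separated state should lie above the neutral partners. The transition state should then resemble the product and come late. It expected one continuous stage through a single transition state, with no intermediate on the way down.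

Now I turn to the calculation. The level is B3LYP-D3(BJ)/ma-def2-SVP (with p functions on hydrogen) in a conductor-like polarizable continuum model of acetonitrile and the energies are given in electronic energy, unless something else is named; a barrier is counted from the complex of the two partners; the geometries were optimised in that medium too. Also, charges are IAO charges and bond orders are Wiberg bond orders in the IAO basis.

The atoms to watch are S2, C5 and Br1. 4% into the stretch of the path in which the bonds change, the electronic energy at B3LYP-D3(BJ)/ma-def2-SVP (with p functions on hydrogen) in a conductor-like polarizable continuum model of acetonitrile stands at 6.7 kcal/mol above the complex of the two partners; S2-C5 is 3.15 Å long (bond order 0.02), C5-Br1 is 2.22 Å long (0.81).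

Where does the transition state lie? The transition state comes at 48% of the stretch of the path in which the bonds change.

How far have the bonds come there? The blind forecast that the transition state would be late does not hold: judged by how far the bond changes have come at the transition state, 47% on average (under 40% early, over 60% late), the transition state is central; the per cent of the stretch says where it lies on the way, which is another measure.

How high is the climb to it? Computed, the climb comes out as a 22.8 kcal/mol barrier in electronic energy above the complex of the two partners at ωB97M-V/def2-TZVP//B3LYP-D3(BJ)/ma-def2-SVP (with p functions on hydrogen) in a conductor-like polarizable continuum model of acetonitrile. Beside it stands a 16.7 kcal/mol barrier in electronic energy above the complex of the two partners at B3LYP-D3(BJ)/ma-def2-SVP (with p functions on hydrogen) in a conductor-like polarizable continuum model of acetonitrile. The blind forecast of 25.0 kcal/mol for the barrier in electronic energy above the complex of the two partners at B3LYP-D3(BJ)/ma-def2-SVP (with p functions on hydrogen) in a conductor-like polarizable continuum model of acetonitrile lies 8.3 kcal/mol over the calculated value.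

Now each bond on its own. I take C5-Br1. C5-Br1 reaches half of its change at 40% of the stretch of the path in which the bonds change. I take S2-C5. S2-C5 reaches half of its change at 63% of that stretch. I compare the two at the top. At the transition state, S2-C5 is less advanced than C5-Br1. The sequence next: the blind forecast that the two bonds would change together along the path has the numbers leaning against it: they put C5-Br1 ahead, though not by enough on every measure for a firm call.

Now the shape of the whole path. The forecast that the path would run in one stage holds: the path runs in one stage.

I return to S2-C5 and C5-Br1 once more. 50% into the stretch of the path in which the bonds change, the electronic energy at B3LYP-D3(BJ)/ma-def2-SVP (with p functions on hydrogen) in a conductor-like polarizable continuum model of acetonitrile stands at 16.7 kcal/mol above the complex of the two partners; S2-C5 is 2.66 Å long (bond order 0.29), C5-Br1 is 2.72 Å long (0.34). At 50% of that stretch the path is not yet at its end: the energy there lies 23.9 kcal/mol above the minimum at the product end of the path. The calculation gives a reaction energy of -7.2 kcal/mol in electronic energy between the minima at the two ends of the path at B3LYP-D3(BJ)/ma-def2-SVP (with p functions on hydrogen) in a conductor-like polarizable continuum model of acetonitrile. At this level and between these minima, the forecast that the charge-separated state would lie above the neutral partners does not hold.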